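`C[N+:2](=[CH2:5])[CH2-:1].CC[C:3](C)=[CH2:6]`

The ring of atoms in which the bonds change holds five members, C1, N2, C5, C6 and C3, and all five can be read off the step as drawn: `C[N+:2](=[CH2:5])[CH2-:1].CC[C:3](C)=[CH2:6]>>CC[C@:3]1(C)[CH2:1][N:2](C)[CH2:5][CH2:6]1`. The step drawn here, read from left to right, is a 1,3-dipolar cycloaddition of an azomethine ylide to an alkene. On the left, the azomethine ylide `[CH2:5]=[N+:2]([CH2-:1])C` has a chain of three atoms, C1, N2 and C5. N2 carries the formal positive charge and a methyl group, and it is joined to C5 by a double bond and to C1 by a single bond. C1 is a methylene carbon with the formal negative charge. The alkene `[CH2:6]=[C:3](C)CC` brings the two remaining atoms: C6 is its methylene end, and C3, joined to C6 by the double bond, bears a methyl group and an ethyl group. The drawing pairs the ends of the chain with the ends of the alkene. C5 binds C6 and C1 binds C3, so two bonds form, C5-C6 and C1-C3. C5-N2 drops to a single bond, and C6-C3 drops to a single bond. The neutral product `CC[C@@]1(C)CCN(C)C1` is a five-membered ring with one nitrogen atom, which keeps its methyl group, and one ring carbon bearing both the methyl and the ethyl group from the alkene. The transition state on this path is the endo one.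

In the account of the path, unless something else is named, an energy here is an electronic energy at B3LYP-D3(BJ)/def2-SVP in the gas phase and a barrier is counted from the complex of the two partners. Likewise, by bond order is meant the Wiberg bond order in the IAO basis, by charge the IAO charge. The atoms to watch are the pairs C5 with C6 and C1 with C3. At 2% of the stretch of the path in which the bonds change, the electronic energy at B3LYP-D3(BJ)/def2-SVP in the gas phase is 1.2 kcal/mol above the complex of the two partners, with C5-C6 at 2.86 Å (bond order 0.07), C1-C3 at 2.88 Å (0.07).

Where on this stretch does the transition state lie? The transition state comes at 36% of the stretch of the path in which the bonds change. How high is the climb to it? The calculation finds a barrier of 3.6 kcal/mol at B3LYP-D3(BJ)/def2-SVP in the gas phase, in electronic energy, above the complex of the two partners. Beside that stands a barrier of 5.7 kcal/mol at ωB97M-V/def2-TZVP//B3LYP-D3(BJ)/def2-SVP in the gas phase, in electronic energy, above the complex of the two partners.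

How far have C5-C6 and C1-C3 come at the transition state? Early or late is judged here by the bond orders: on average the two forming bonds have come 24% of their way at the transition state (early under 40%, late over 60%), which makes it early; the place on the way, in per cent of the stretch, is a second measure. Which of the two has come further? C5-C6 and C1-C3 are about equally far along at the transition state. And do these two bonds change together, or one after the other? Along the path C5-C6 and C1-C3 change together. C5-C6 is half changed at 54% of the stretch of the path in which the bonds change, and C1-C3 is half changed at 55% of that stretch. The path has a single stage.

C5-C6 and C1-C3 are the bonds to look at once more. At 99% of the stretch of the path in which the bonds change, the electronic energy at B3LYP-D3(BJ)/def2-SVP in the gas phase is 46.5 kcal/mol below the complex of the two partners, with C5-C6 at 1.69 Å (bond order 0.95), C1-C3 at 1.73 Å (0.90). At 99% of that stretch the path is not yet at its end: the energy there lies 11.8 kcal/mol above the minimum at the product end of the path. The step as a whole carries a -58.3 kcal/mol reaction energy at B3LYP-D3(BJ)/def2-SVP in the gas phase, in electronic energy, between the minima at the two ends of the path.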